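`C/[C:9](=[CH:4]/[C:5](C1CCCC1)=[O:2])[O:6][CH:7]=O`

Let us begin with what is drawn. C9 carries the methyl group and O6, and it has a double bond to C4. C4 bears one hydrogen and links C9 to C5. C5 carries the cyclopentyl ring and a double bond to O2. The formyl carbon C7 sits on O6.

On the board we have `C/[C:9](=[CH:4]/[C:5](C1CCCC1)=[O:2])[O:6][CH:7]=O>>C[C:9](/[CH:4]=[C:5](/C1CCCC1)[O:2][CH:7]=O)=[O:6]`.

The step drawn here, read from left to right, is a 1,5-shift of an acyl group between the two oxygens of an enol ester of a 1,3-dicarbonyl compound.

Reading across, O2-C7 forms and O6-C7 breaks. C5-C4 rises to a double bond and C9-O6 rises to a double bond. O2-C5 drops to a single bond and C4-C9 drops to a single bond.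

What should this cost? The forecaster reasoned that C7 must pyramidalize on the way across. The forecaster argued that two strong carbon-oxygen single bonds are partly made and broken at once, and that this should cost energy. It expected the preorganized planar chain to ease that cost. It thought the formyl group easy to attack as the smallest acyl group.

And the balance of the two sides? The forecaster reasoned that both sides are the same type of enol ester, and that they differ only in which group sits on the enol carbon. It expected the two sides to nearly balance. It thought the two ketones about equally stable. It expected the cyclopentyl group to stabilize the alkene carbon slightly more than the methyl group would, and it expected the product to lie marginally lower.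

Now we fix our convention: barriers are counted from the reactant at its lowest located minimum; unless something else is named they are given in electronic energy, in the gas phase, at ωB97M-V/def2-TZVP//B3LYP-D3(BJ)/def2-SVP.

The climb comes out as a barrier of 12.8 kcal/mol in electronic energy above the reactant at its lowest located minimum at ωB97M-V/def2-TZVP//B3LYP-D3(BJ)/def2-SVP in the gas phase.

The blind forecast of 29.0 kcal/mol for the barrier in electronic energy above the reactant at its lowest located minimum at ωB97M-V/def2-TZVP//B3LYP-D3(BJ)/def2-SVP in the gas phase was 16.2 kcal/mol too high.

Let us walk through the kinds of energy from there. Zero-point energy brings us to a barrier of 12.6 kcal/mol in electronic energy with zero-point energy above the reactant at its lowest located minimum at ωB97M-V/def2-TZVP//B3LYP-D3(BJ)/def2-SVP in the gas phase. Enthalpy is the next stop, with a barrier of 12.0 kcal/mol in enthalpy above the reactant at its lowest located minimum at ωB97M-V/def2-TZVP//B3LYP-D3(BJ)/def2-SVP in the gas phase. Free energy then gives a barrier of 14.1 kcal/mol in free energy (harmonic, 1 atm) above the reactant at its lowest located minimum at ωB97M-V/def2-TZVP//B3LYP-D3(BJ)/def2-SVP in the gas phase. Changing the standard state, we have a barrier of 14.1 kcal/mol in free energy (harmonic, 1 M) above the reactant at its lowest located minimum at ωB97M-V/def2-TZVP//B3LYP-D3(BJ)/def2-SVP in the gas phase.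

The treatment of low modes after Grimme gives each vibration an entropy between that of a harmonic oscillator and that of a free rotor, closer to the rotor the softer the vibration, while zero-point energy and enthalpy stay harmonic. With that treatment we arrive at a barrier of 13.4 kcal/mol in free energy (low modes after Grimme, 1 atm) above the reactant at its lowest located minimum at ωB97M-V/def2-TZVP//B3LYP-D3(BJ)/def2-SVP in the gas phase. The other standard state gives a barrier of 13.4 kcal/mol in free energy (low modes after Grimme, 1 M) above the reactant at its lowest located minimum at ωB97M-V/def2-TZVP//B3LYP-D3(BJ)/def2-SVP in the gas phase.

Where do we count from? The path begins at a minimum of its own, and from that starting point the calculation has a barrier of 10.1 kcal/mol in electronic energy above the minimum at the reactant end of the path at ωB97M-V/def2-TZVP//B3LYP-D3(BJ)/def2-SVP in the gas phase.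

Now, where does the step lead? The calculation has a reaction energy of 0.5 kcal/mol in electronic energy between the separate, relaxed molecules of the two sides at ωB97M-V/def2-TZVP//B3LYP-D3(BJ)/def2-SVP in the gas phase. On the balance of the two sides, the blind forecast of -1.0 kcal/mol for the reaction energy in electronic energy between the separate, relaxed molecules of the two sides at ωB97M-V/def2-TZVP//B3LYP-D3(BJ)/def2-SVP in the gas phase was 1.5 kcal/mol too low, which counts as a hit. We find a reaction energy of -2.2 kcal/mol in electronic energy between the minima at the two ends of the path at ωB97M-V/def2-TZVP//B3LYP-D3(BJ)/def2-SVP in the gas phase. We also have a reaction energy of -2.1 kcal/mol in electronic energy between the minima at the two ends of the path at B3LYP-D3(BJ)/def2-SVP in the gas phase.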